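In the reactant `C[CH2:4][CH:9]([OH:2])CN(C)N`, the reacting carbon C9 carries a hydroxyl group through O2, a hydrogen H9, an ethyl group attached through its methylene carbon C4, and a methylene group that links it to a hydrazine unit. C9 is thus the carbinol carbon of a secondary alcohol. C4 bears two hydrogens and the terminal methyl group of the ethyl chain. The nitrogen next to the linking methylene group also bears a methyl group, and the other nitrogen is a terminal amino group. The reaction as drawn is `CN(N)C[CH:9]([OH:2])[CH2:4]C>>[H]/[O+:2]=[C-:9]/CN(C)N.C[CH3:4]`. Its class: steps of two public data sets, computed anew, in which bonds between the same elements form, break and change their order in the same pattern. One molecule gives two here, and neither nitrogen carries a label. Two bonds break, both at C9: C9-H9 and C9-C4. One bond forms: C4-H9. H9 thus passes from C9 to C4, and the ethyl group departs with it as ethane, `C[CH3:4]`. The fourth change lies between C9 and O2: C9-O2 rises to a double bond in the drawn product `[H]/[O+:2]=[C-:9]/CN(C)N`. There C9 bears only O2 and the linking methylene carbon, and it has a formal negative charge, while O2 has a formal positive charge and keeps its own hydrogen. The reactant is drawn with no formal charges. At the saddle point, C9, H9 and C4 form a ring of three atoms, and C9-O2 lies outside it. Barriers from the minimum at the reactant end of the path, in electronic energy, in the gas phase, on geometries optimised at B3LYP-D3(BJ)/def2-SVP. This step's barrier is 80.7 kcal/mol at B3LYP/def2-SVP and 80.6 kcal/mol at B3LYP-D3(BJ)/def2-SVP: it moves by -0.1 kcal/mol. The 223 steps of its class computed alike show -0.3 kcal/mol in the median for that change, eight of ten between -0.6 kcal/mol and +0.2 kcal/mol: this step lies inside that span. Between B3LYP/def2-SVP and B3LYP-D3(BJ)/def2-SVP the class's median move is small, -0.3 kcal/mol: on a next step of this class computed alike it is the allowance that counts: 0.5 kcal/mol around the barrier at B3LYP/def2-SVP with the median added, as in eight of ten or more of these steps. This step's own sum, 80.4 kcal/mol, misses its barrier at B3LYP-D3(BJ)/def2-SVP by 0.2 kcal/mol: within the allowance; with nothing added the two barriers lie 0.1 kcal/mol apart; this step is itself among the 223 steps counted.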